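Notes to self on the loss of dihydrogen from `CC1=NCCO1`. The forecaster had only the drawn structures, the list of bonds that change, the method and the medium. It had no energy, no length and no bond order from the calculation.

What the drawing says is quickly read. The reactant is a five-membered ring that holds an oxygen and a nitrogen, with a methyl group on the carbon between them. With labels the step is `C1O[C:3]([CH3:1])=[N:4][CH2:8]1>>C1O[C:3](=[CH2:1])[N:4]=[CH:8]1.[H][H]`. H1 sits on the methyl carbon C1, and H8 sits on the ring carbon C8 next to N4. C1-H1 breaks, C8-H8 breaks, and H1-H8 forms. C1-C3 rises to a double bond, C3-N4 drops to a single bond, and N4-C8 rises to a double bond. At the saddle point the reacting atoms C1, H1, H8, C8, N4 and C3 form a ring of six atoms. The products are `C=C1N=CCO1` and `[H][H]`.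

Now the forecast. The forecaster reasoned that two strong bonds from carbon to hydrogen are given up for one bond between the hydrogens and one pi bond. It expected no special stabilisation in the product, so the barrier should lie above those of ordinary thermal rearrangements. The forecaster thought that the ring oxygen and the lone pair on nitrogen would trim this cost and would leave the greater part standing. The forecaster judged the step to be energetically costly overall, so it expected a transition state on the product side. There C8-H8 should be clearly stretched, and H1-H8 should be close to its final length.

On to the computed geometry, starting with the new bond. The optimised saddle point has an H1-H8 distance of 1.07 Å at the transition state, against an H1-H8 distance of 0.76 Å at the product end of the path. The blind forecast of 1.02 Å for H1-H8 at the transition state is 0.05 Å shorter than the calculated value and counts as a hit. Even so, H1-H8 is further from its final length than the forecaster's "close" suggested. The bond at the ring carbon starts from a C8-H8 distance of 1.10 Å at the reactant end of the path and reaches a C8-H8 distance of 1.60 Å at the transition state. For this length, the forecast of 1.48 Å for C8-H8 is 0.12 Å shorter than the calculated value and counts as a hit. The methyl side is worth a line too: C8-H8 at the transition state, 1.60 Å, is longer than C1-H1, 1.52 Å.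

Next question: how far have the bonds come at the saddle point? A convention to fix before that: by bond order is meant the Wiberg bond order in the IAO basis, by charge the IAO charge, at B3LYP-D3(BJ)/def2-SVP. In the calculation H1-H8 stands at 45% of its change in bond order at the transition state, and C1-H1 stands at 54% of its change in bond order. Likewise C8-H8 stands at 55% of its change in bond order. Averaged, the three forming and breaking bonds have made 51% of their change in bond order on average. The same structure carries a synchronicity of 0.94 at the transition state. Concerning the place of the saddle point on the path, the blind forecast that the transition state would be late does not hold: the transition state is central.

Finally the energies. Convention for these notes: unless something else is named, an energy here is an electronic energy at ωB97M-V/def2-TZVP on geometries from B3LYP-D3(BJ)/def2-SVP in the gas phase, and a barrier is counted from the minimum at the reactant end of the path. Between the two ends the calculation finds a 42.4 kcal/mol reaction energy in electronic energy between the minima at the two ends of the path at ωB97M-V/def2-TZVP//B3LYP-D3(BJ)/def2-SVP in the gas phase. Two other functionals serve as a check on the height. One yields a barrier in electronic energy above the minimum at the reactant end of the path at B3LYP-D3(BJ)/def2-SVP in the gas phase that comes to 89.4 kcal/mol. The other yields a barrier in electronic energy above the minimum at the reactant end of the path at M06-2X/def2-TZVP//B3LYP-D3(BJ)/def2-SVP in the gas phase that comes to 95.1 kcal/mol. The reference value for the climb is a barrier in electronic energy above the minimum at the reactant end of the path at ωB97M-V/def2-TZVP//B3LYP-D3(BJ)/def2-SVP in the gas phase that comes to 94.4 kcal/mol. On the height, then: the blind forecast of 68.0 kcal/mol for the barrier in electronic energy above the minimum at the reactant end of the path at ωB97M-V/def2-TZVP//B3LYP-D3(BJ)/def2-SVP in the gas phase lies 26.4 kcal/mol under the calculated value.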